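A five-membered sulfur ring with a phenyl group and a trifluoromethyl group on neighbouring carbons expels sulfur dioxide: what separates the path to the Z-alkene from the path to the E-alkene?

Both paths begin with the same ring, drawn as `O=[S:9]1(=O)[CH2:8][CH:7]=[C:5](C(F)(F)F)[C@H:2]1c1ccccc1` for the Z-alkene and as `O=[S:9]1(=O)[CH2:8][CH:7]=[C:5](C(F)(F)F)[C@@H:2]1c1ccccc1` for the E-alkene, and the two drawings differ in the configuration marked at C2. They are mirror images, and the hand drawn is arbitrary: either enantiomer can take either path. The Z-alkene path runs `O=[S:9]1(=O)[CH2:8][CH:7]=[C:5](C(F)(F)F)[C@H:2]1c1ccccc1>>O=[S:9]=O.FC(F)(F)/[C:5]([CH:7]=[CH2:8])=[CH:2]\c1ccccc1`. The E-alkene path runs `O=[S:9]1(=O)[CH2:8][CH:7]=[C:5](C(F)(F)F)[C@@H:2]1c1ccccc1>>O=[S:9]=O.FC(F)(F)/[C:5]([CH:7]=[CH2:8])=[CH:2]/c1ccccc1`. Reading the labels, S9 is bonded to C8 and to C2 and carries its two oxygen atoms. C8 is a methylene end, C7 carries one hydrogen, C5 carries the trifluoromethyl group, and C2 carries the phenyl group and one hydrogen. The ring double bond lies between C7 and C5. The two bonds to sulfur start from unlike carbons: a methylene end on one side, a carbon with a phenyl group on the other.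

The list of bond changes is the same on both paths. C8-S9 breaks and C2-S9 breaks, and `O=S=O` leaves. C8-C7 rises to a double bond, C5-C2 rises to a double bond, and C7-C5 drops to a single bond. The open chain that stays behind is `[CH2:8]=[CH:7]/[C:5](=[CH:2]/c1ccccc1)C(F)(F)F` on one path and `[CH2:8]=[CH:7]/[C:5](=[CH:2]\c1ccccc1)C(F)(F)F` on the other. The fork lies at C5-C2: this new double bond belongs to the Z-alkene on one path and to the E-alkene on the other.

Three things stay open. How long are the two bonds to sulfur at each transition state? How high is each barrier? And which quantities at the transition state differ between the two paths?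

For the saddle points, the charges are IAO charges and the bond orders are of Wiberg's kind, in the IAO basis, at B3LYP-D3(BJ)/def2-SVP. The transition state is central in both paths. Take the Z-alkene path: C8-S9 at the Z-alkene transition state, 2.27 Å, is shorter than C2-S9, 2.40 Å. Take the E-alkene path: C2-S9 at the E-alkene transition state, 2.48 Å, is longer than C8-S9, 2.27 Å.

How high does each saddle point stand? Barriers are counted from the reactant at its lowest located minimum; unless something else is named they are given in electronic energy, in the gas phase, at ωB97M-V/def2-TZVP//B3LYP-D3(BJ)/def2-SVP. Setting the two paths side by side, from the E-alkene path to the Z-alkene path the barrier in electronic energy above the reactant at its lowest located minimum at ωB97M-V/def2-TZVP//B3LYP-D3(BJ)/def2-SVP in the gas phase goes down by 2.0 kcal/mol, from 34.4 kcal/mol to 32.4 kcal/mol. The Z-alkene path is favoured over the E-alkene path, of the paths computed. A second pair of barriers stands beside these: the barrier in electronic energy above the reactant at its lowest located minimum at B3LYP-D3(BJ)/def2-SVP in the gas phase on the E-alkene path, 19.6 kcal/mol, is higher than that on the Z-alkene path, 18.5 kcal/mol.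

What of the products, once sulfur dioxide has left and all molecules are relaxed? The reaction energy in electronic energy between the separate, relaxed molecules of the two sides at ωB97M-V/def2-TZVP//B3LYP-D3(BJ)/def2-SVP in the gas phase on the E-alkene path, 15.7 kcal/mol, is lower than that on the Z-alkene path, 19.5 kcal/mol.

Back at the saddle points, which quantities differ? The two paths are about the same in the C8-S9 distance, the charge on C8 and the charge on C2, all at the transition state. Turning to the sulfur atom, the charge on S9 at the E-alkene transition state, 1.49 e, is more negative than that at the Z-alkene transition state, 1.52 e. At the bond from sulfur to the carbon with the phenyl group, C2-S9 at the E-alkene transition state, 2.48 Å, is longer than that bond at the Z-alkene transition state, 2.40 Å. Does the C2-S9 distance at the transition state go along with the barrier here?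

In this pair the lower barrier in electronic energy above the reactant at its lowest located minimum at ωB97M-V/def2-TZVP//B3LYP-D3(BJ)/def2-SVP in the gas phase goes with the shorter C2-S9 distance at the transition state.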